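Bonds to deal with in `CC(=O)[N-:3][N+:4](C)=[CH2:9].C[C:6]#[C:2]Br>>CC(=O)[N:3]1[N:4](C)[CH2:9][C:2](Br)=[C:6]1C`: C9-C2 forms between a methylene carbon and the bromine-bearing alkyne carbon, and N3-C6 forms between a negatively charged nitrogen and the methyl-bearing alkyne carbon. No bond breaks outright. C9-N4 drops to a single bond, and C2-C6 goes from a triple bond to a double bond.

One molecule is an open chain of three atoms, C9, N4 and N3. N4 is the formally positive nitrogen: it carries a methyl group and is double-bonded to the methylene carbon C9. N3 is the formally negative nitrogen bonded to N4, and it carries an acetyl group. The other molecule is bromopropyne, with bromine on C2 and a methyl group on C6.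

The product is neutral and has a new five-membered ring. N3 and N4 have lost their formal charges. N3 now bears the acetyl group, N4 and C6, while C9 sits in the ring between N4 and C2. C2 and C6 are now the ring's alkene carbons.

30 reactions that we have computed ourselves make up a card (a summary in numbers, counted over reactions of one class) of this reaction's class: each is, as drawn, a 1,3-dipolar cycloaddition of an azomethine imine to an alkyne; all of them pair an azomethine imine with ethyne or a disubstituted alkyne. The setting: electronic energy, ωB97M-V/def2-TZVP//B3LYP-D3(BJ)/def2-SVP, the gas phase; a barrier is measured from the separated molecules. The card's barriers: median 11.4 kcal/mol; eight in ten from 8.5 kcal/mol to 13.8 kcal/mol. As an estimate for a member left out, the median of the others has a mean absolute error of 1.9 kcal/mol; for 53% of the members it lies within two kcal/mol. The card's estimate for this reaction, made without it, comes to 11.5 kcal/mol. This reaction's barrier from the calculation itself is 11.3 kcal/mol. This barrier lies inside the span in which eight of ten of the card's barriers lie. The estimate came out 0.2 kcal/mol too high, a miss smaller than the card's mean error of 1.9 kcal/mol. At the saddle point, C9-C2 measures 2.11 Å to 2.28 Å in eight of ten of the card's reactions, 2.17 Å by the card's estimate and 2.17 Å in the calculation; N3-C6 measures 2.30 Å to 2.55 Å in eight of ten of the card's reactions, 2.39 Å by the card's estimate and 2.55 Å in the calculation.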